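As drawn in `[CH:4]#[N+:3][NH-:6].C[C:9]#[C:8]C#N>>C[c:9]1[nH:6][n:3][cH:4][c:8]1C#N`, C8 bears a cyano group, C9 bears a methyl group, and C4 and N6 each bear one hydrogen. As drawn, from left to right, this step is a 1,3-dipolar cycloaddition of a nitrile imine to an alkyne. The nitrile imine is a chain of three heavy atoms, C4, N3 and N6. C4 is its carbon end, joined to N3 by a triple bond, and N6 is its nitrogen end, joined to N3 by a single bond. N3 carries a formal positive charge and N6 a formal negative charge, so the molecule as a whole is neutral. In the alkyne, the carbon-carbon triple bond is C8-C9. Each end of that bond carries a substituent and neither carries a hydrogen. The cyano group on C8 holds a further triple bond, which stands outside the reacting atoms. Two bonds form between the molecules: C4-C8 joins the carbon end of the nitrile imine to the alkyne carbon that bears the cyano group, and N6-C9 joins the nitrogen end to the alkyne carbon that bears the methyl group. At the saddle point the reacting atoms form a ring of five atoms: C4, N3, N6, C9 and C8. C4-N3 and C8-C9, both triple as drawn in the reactants, are ring bonds in the product. N3-N6 links the same two nitrogens on both sides of the arrow. The product is a pyrazole, a five-membered ring drawn with no formal charges: its new bonds are C4-C8 and N6-C9, C4 and N6 each bear their hydrogen, C8 the cyano group and C9 the methyl group, and N3 bears no substituent. Counted from the separated molecules; in this class two molecules meet at the saddle point; all at B3LYP-D3(BJ)/def2-SVP, geometries and harmonic frequencies too, as ideal gases at 298.15 K and 1 atm each. Added here are the changes in zero-point energy and thermal enthalpy and the entropy term, which is minus the temperature times the change in entropy. 5.6 kcal/mol in electronic energy, 17.1 kcal/mol in free energy: a correction of +11.5 kcal/mol. By itself the entropy term is +10.9 kcal/mol: two molecules that moved freely are one unit at the saddle point, and that motion is now vibration. 108 reactions counted for the class: a median correction of +12.3 kcal/mol, four in five between +11.3 kcal/mol and +13.9 kcal/mol; here it lies inside that range. A margin of 1.6 kcal/mol around the electronic barrier plus 12.3 kcal/mol took in at least four in five of these reactions: keep it for a further reaction. This reaction's own sum, 17.9 kcal/mol, misses the computed 17.1 kcal/mol by 0.8 kcal/mol: inside the margin.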